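`C/[N+:9]([CH2-:5])=[CH:1]/[C:4](C)=O.CC(C)[C:7]#[CH:2]`

What changes in this reaction when the acetyl group on C1 is swapped for a methyl group?

Let us start with the drawing, because a lot can be read from it before any energy comes in. Here is the acetyl reaction: `C/[N+:9]([CH2-:5])=[CH:1]/[C:4](C)=O.CC(C)[C:7]#[CH:2]>>CC(C)[C:7]1=[CH:2][C@@H:1]([C:4](C)=O)[N:9](C)[CH2:5]1`. The azomethine ylide `C/[N+:9]([CH2-:5])=[CH:1]/[C:4](C)=O` has a positive nitrogen, N9, which carries a methyl group and is bonded to the methylene end C5 and to C1. C1 bears the acetyl group. The alkyne `CC(C)[C:7]#[CH:2]` has its isopropyl group on C7, and C2 is its terminal carbon. C1-C2 forms and C5-C7 forms, so a ring of five atoms closes. Your one change sits directly on C1, an atom that takes a new bond: the methyl member starts from `C/[N+:9]([CH2-:5])=[CH:1]/C`.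

What would one expect from these structures alone? The forecaster reasoned that a neutral alkyne would leave the ylide in control of the reactivity. A methyl group on C1 should leave the ylide unstabilized, with a high-lying filled orbital. An acetyl group on C1 should spread the negative charge onto the carbonyl oxygen and bring that filled orbital down. The forecaster concluded that the acetyl member would have to give up this conjugation on the way to the transition state, and that the methyl member would have the lower barrier. The forecaster guessed how wide the gap between the two barriers would be.

For the energies, here the level is ωB97M-V/def2-TZVP//B3LYP-D3(BJ)/def2-SVP in the gas phase, energies are told in electronic energy and a barrier is measured from the separated molecules, save where something else is named. The blind forecast that the methyl member would have the lower barrier holds: the barrier in electronic energy above the separated molecules at ωB97M-V/def2-TZVP//B3LYP-D3(BJ)/def2-SVP in the gas phase for the methyl member, 2.9 kcal/mol, is lower than that for the acetyl member, 7.2 kcal/mol. Now the width of the gap: the blind forecast of 3.0 kcal/mol for the gap by which the methyl member would lie below the other, both barriers taken in electronic energy above the separated molecules at ωB97M-V/def2-TZVP//B3LYP-D3(BJ)/def2-SVP in the gas phase, came out 1.3 kcal/mol too small, which counts as a hit. The barrier in electronic energy above the separated molecules at ωB97M-V/def2-TZVP//B3LYP-D3(BJ)/def2-SVP in the gas phase of the methyl member lies 4.3 kcal/mol below that of the acetyl member.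

Now let us look at each transition state, one bond at a time. A word on terms: by bond order is meant the Wiberg bond order in the IAO basis, at B3LYP-D3(BJ)/def2-SVP. The group stands on C1. The bond to ask about next is C1-C2. The two members are about the same in the C1-C2 distance and the share of its change in bond order that C1-C2 has made, all at the transition state. The optimised structures have C1-C2 at 2.50 Å and C5-C7 at 2.28 Å at the transition state of the acetyl member, against C1-C2 at 2.48 Å and C5-C7 at 2.51 Å at the transition state of the methyl member.

Then comes C5-C7, the bond at the other end of the ylide. The share of its change in bond order that C5-C7 has made at the transition state of the methyl member, 21%, is smaller than that at the transition state of the acetyl member, 28%. At the transition state of the methyl member, C5-C7 and C1-C2 are about equally far along. The transition state is early in both members.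

At the end of the step, the reaction energy in electronic energy between the separate, relaxed molecules of the two sides at ωB97M-V/def2-TZVP//B3LYP-D3(BJ)/def2-SVP in the gas phase for the acetyl member, -70.8 kcal/mol, is higher than that for the methyl member, -84.5 kcal/mol.

And the C5-C7 distance, does it go along with the barrier in this pair?

In this pair the lower barrier in electronic energy above the separated molecules at ωB97M-V/def2-TZVP//B3LYP-D3(BJ)/def2-SVP in the gas phase goes with the longer C5-C7 distance at the transition state.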